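`O=C1NC[CH2:4][O:1]1`

The starting molecule is a five-membered ring, and its reacting carbon C4 is a methylene group bonded directly to the ring oxygen O1: `O=C1NC[CH2:4][O:1]1>>[H][H].O=C1NC[C-:4]=[O+:1]1`. The bonds that change in this step: a hydrogen-hydrogen bond forms, two carbon-hydrogen bonds break and a carbon-oxygen single bond becomes a double bond; the members of its class, steps that start from one molecule, drawn from two public data sets and recomputed here, share this pattern. For the class it counts which bonds change and which of them share an atom, nothing else in the molecule; no member has more than 8 non-hydrogen atoms. The ring of the reactant holds five atoms: O1, C4, a second methylene carbon, a nitrogen bearing one hydrogen, and a carbonyl carbon that closes back onto O1. C4 carries H4a and H4b, and its two heavy neighbours are O1 and the second methylene carbon. O1 has C4 on one side and the carbonyl carbon on the other, which places the carbonyl group one atom away from C4. Both departing hydrogens come from the same carbon: C4-H4a breaks, C4-H4b breaks, and H4a-H4b forms as a free hydrogen molecule. At the saddle point C4, H4a and H4b form a three-membered ring, and O1 lies outside it. C4-O1 rises to a double bond, and as drawn the ring product carries a formal negative charge on C4, which now bears no hydrogen, and a formal positive charge on O1. The two barriers are taken from the minimum at the reactant end of the path; one level serves throughout, B3LYP-D3(BJ)/def2-SVP in the gas phase, for geometries and harmonic frequencies too; in this class one molecule passes through the saddle point. At absolute zero the vibrations still hold energy, the zero-point energy; its change up to the saddle point corrects the electronic barrier. In electronic energy the barrier is 89.9 kcal/mol, with zero-point energy 83.2 kcal/mol: this step's correction comes to -6.7 kcal/mol. Over 64 counted steps of the class: a median correction of -6.6 kcal/mol, -7.0 kcal/mol to -6.3 kcal/mol for four in five; this step's correction lies inside that range. On a further step of the class take 6.6 kcal/mol off the electronic barrier and keep a margin of 0.4 kcal/mol: that held in at least four of five counted steps. What the median correction gives here, 83.3 kcal/mol, misses the computed 83.2 kcal/mol by 0.1 kcal/mol: inside the margin.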